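`C#C[C@@H]1[NH:5][CH2:2]1`

What does it take to carry H2 from C2 to N5 in this ring, and what margin do I keep on a further step of the same sort?

Start with what sits at the reacting atoms in the drawing, `C#C[C@@H]1[NH:5][CH2:2]1>>C#C[C@@H]1[NH2+:5][CH-:2]1`: N5 bears one hydrogen, C2 bears two, H2 among them, and the ring carbon bonded to both N5 and C2 carries the ethynyl group. The class of this step gathers steps that start from one molecule, drawn from two public data sets and recomputed at one level, in each of which, as here, a hydrogen-nitrogen bond forms and a carbon-hydrogen bond breaks. The class takes in which changing bonds share an atom and leaves out all else in a structure; in size the members go up to 9 non-hydrogen atoms.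

The reactant, `C#C[C@H]1[CH2:2][NH:5]1`, is a neutral three-membered ring of one nitrogen and two carbons, with a stereocentre at the carbon that holds the alkyne. C2 is a methylene carbon in that ring, and N5 is an amine nitrogen with no formal charge. C2 and N5 are ring neighbours, joined by a single bond. One molecule reacts, with no partner: the C2-H2 bond breaks and the N5-H2 bond forms, and these two changing bonds share H2. What is new in the product, `C#C[C@H]1[CH-:2][NH2+:5]1`, is a pair of formal charges: N5 bears two hydrogens and a positive charge, C2 one hydrogen and a negative charge.

The two barriers told here count from the minimum at the reactant end of the path; in this class one molecule passes through the saddle point; all at B3LYP-D3(BJ)/def2-SVP, geometries and harmonic frequencies too, as an ideal gas at 298.15 K and 1 atm. A free energy of activation holds more than the electronic barrier: the changes in zero-point energy and thermal enthalpy, and the entropy change times minus the temperature. This step's barrier is 69.5 kcal/mol in electronic energy and 65.9 kcal/mol in free energy: a correction of -3.6 kcal/mol. One molecule keeps its translation and nearly all its rotation: the entropy term alone comes to -0.1 kcal/mol. 197 steps counted for the class: a median correction of -3.7 kcal/mol, four in five between -4.4 kcal/mol and -3.0 kcal/mol; this step's correction lies inside that range. With 3.7 kcal/mol taken off, the electronic barrier met the barrier in free energy within 0.7 kcal/mol in at least four of five counted steps; the same serves for a further step of the class. Applied here the rule yields 65.8 kcal/mol, the calculation 65.9 kcal/mol; that leaves 0.1 kcal/mol, which is inside the margin.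

How often such an estimate holds was counted on some computed cases of the class; for further cases it may hold less often.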